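`COC(=O)[C@@:4]12C[C@H]([Se]C)[C@@H:5]([CH:9]=[N:3]1)[N:6]=[N:8]2>>COC(=O)[C:4]1=[N:3][CH:9]=[CH:5][C@@H]([Se]C)C1.[N:6]#[N:8]`

`C[Se][C@H]1C[C@:4]2(C)[N:3]=[CH:9][C@H:5]1[N:6]=[N:8]2>>C[Se][C@H]1C[C:4](C)=[N:3][CH:9]=[CH:5]1.[N:6]#[N:8]`

The two reactions shown share their class: either one, taken from left to right as drawn, is a retro-Diels-Alder loss of dinitrogen from the bridged adduct of an azine and an alkene or allene.

The single change between the two structures is one group on C4: a methoxycarbonyl group in the methoxycarbonyl member, a methyl group in the methyl member. On the left-hand side of each reaction stands one bridged bicyclic molecule. Its bridgehead atoms are C4 and C5; one bridge between them is N8 and N6, with N8 bonded to C4 and N6 bonded to C5, and another is N3 and C9, with N3 bonded to C4 and C9 bonded to C5. On the right-hand side stand two molecules: dinitrogen, made of N6 and N8, and a six-membered ring with one nitrogen atom. In both members two bonds break, C4-N8 and N6-C5. C4-N3 rises to a double bond, and so does C5-C9, while C9-N3 drops to a single bond. N8-N6, drawn double on the left-hand side, is a triple bond on the right-hand side. The changed group sits on C4 on both sides, and so directly on an atom whose bonds change: the bridgehead on the left-hand side, a carbon of the C4-N3 double bond on the right-hand side. From C4, the path to C5 runs through N3 and C9.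

For both members the reaction energy is taken between the separate, relaxed molecules of the two sides, right-hand side less left-hand side; the four reaction energies are computed at B3LYP-D3(BJ)/def2-SVP for the gas phase; the same structures, optimised at B3LYP-D3(BJ)/def2-SVP, are used for both kinds of energy, and the harmonic frequencies come from that level; a difference of 1.0 kcal/mol or less is too close to call; above that, the lower reaction energy is the more negative or less positive one; a molecule's zero-point-corrected energy takes in, beside the electronic energy, the energy that its harmonic vibrations keep at absolute zero.

For the reaction energy in electronic energy the calculation returns -38.3 kcal/mol for the methoxycarbonyl member and -35.9 kcal/mol for the methyl member; the difference comes to 2.4 kcal/mol, and the lower value belongs to the methoxycarbonyl member.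

In the zero-point-corrected energy the reaction energy of the methoxycarbonyl member is -41.8 kcal/mol and that of the methyl member -39.8 kcal/mol: the methoxycarbonyl member is lower in reaction energy by 2.0 kcal/mol.

The methyl member's reaction energy less the methoxycarbonyl member's equals the energy of an exchange on paper, in which the methyl member's reaction runs forwards and the methoxycarbonyl member's backwards.

The step from electronic energy to the zero-point-corrected energy changes the reaction energy of the methoxycarbonyl member by -3.5 kcal/mol and that of the methyl member by -3.9 kcal/mol; the difference between the two changes by 0.4 kcal/mol, from +2.4 kcal/mol to +2.0 kcal/mol.

The count for this class covers 416 pairs built from 385 reactions: 0.1 kcal/mol is the median size of a difference's change, 4.1 kcal/mol that of a reaction energy's shift; in eight pairs out of ten the change is 0.2 kcal/mol or less; a lower member can be named in electronic energy in 191 pairs: in the zero-point-corrected energy the same member is lower in 183, the other in none, and the call is too close in 8; this pair is one of the pairs counted for the class.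

For one more pair from the class, estimate the difference in the zero-point-corrected energy by the one in electronic energy; eight times out of ten the two lie within 0.2 kcal/mol; of the 191 ranked pairs the ranking survives in 183; single reaction energies are shifted at least twice as much, 4.1 kcal/mol against 0.1 kcal/mol in the median; the counts compare one setting with the other and give no verdict on the harmonic treatment.

For this pair the rule is off by 0.4 kcal/mol, a miss outside the 0.2 kcal/mol that covers eight pairs in ten; the methoxycarbonyl member stays the lower member, in electronic energy and in the zero-point-corrected energy.

How often such an estimate holds was counted on some computed cases of the class; for further cases it may hold less often.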